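A methylene carbon, bonded to a methyl group and to an amine-bearing carbon, and a carbon that carries one hydrogen and a doubly bonded nitrogen are the two reacting centres: `[CH-:3]=[NH2+:1].CNC(C)[CH2:2]C>>CNC(C)[CH:2](C)[CH2:3][NH2:1]`.

Its class: steps of two public data sets, computed anew, in which bonds between the same elements form, break and change their order in the same pattern.

What is the small partner? It holds two heavy atoms, joined by a double bond. C3 bears one hydrogen and a formal negative charge. N1 bears two hydrogens and a formal positive charge. The two charges cancel, and the molecule is neutral overall.

What is the other partner? It is a secondary amine. Its nitrogen carries a methyl group and a four-carbon chain, attached through the second carbon of that chain. That amine-bearing carbon also holds a methyl group and one hydrogen, and its neighbour along the chain is C2. C2 bears two hydrogens, one of them H2, and the terminal methyl group of the chain. The amine nitrogen stands one carbon away from C2, and none of its bonds is among those that change.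

Which bonds change? C2-H2 breaks and C3-H2 forms, so H2 leaves C2 and ends on C3. C2-C3 forms as well, a new carbon-carbon bond. C3-N1 drops to a single bond. All of this happens in the same step.

What shape do the reacting atoms take at the saddle point? There C2, C3 and H2 form a three-membered ring, and C3-N1 lies outside that ring.

What is new in the product? The new bond joins C2 to C3. C2 now bears a single hydrogen, and C3 has become a methylene carbon carrying a primary amino group, with the formal charges gone.

On geometries from B3LYP-D3(BJ)/def2-SVP throughout: electronic energies in the gas phase, with barriers from the separated molecules. At M06-2X/def2-TZVP this step's barrier is 23.1 kcal/mol, at ωB97M-V/def2-TZVP 24.9 kcal/mol: a move by +1.8 kcal/mol. Its class, 48 steps computed alike, has a median of +1.0 kcal/mol for that change, with eight of ten from +0.1 kcal/mol to +1.9 kcal/mol: this step lies inside that span. The barrier at M06-2X/def2-TZVP with the class's median added came within 0.9 kcal/mol of the barrier at ωB97M-V/def2-TZVP in eight of ten or more of these steps: allow for as much on a next step of the class. For this step the sum is 24.1 kcal/mol and the barrier at ωB97M-V/def2-TZVP 24.9 kcal/mol: 0.8 kcal/mol apart, within the allowance; without the median added the miss is 1.8 kcal/mol; this step is one of the 48 steps counted.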